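I read the bonds off the drawing: `Clc1ccccc1/[CH:2]=[CH:1]/[CH:10]=[CH:9]\[CH:4]=[CH:5]/[CH:3]=[CH2:11]>>Clc1ccccc1[C@@H:2]1[CH2:11]\[CH:3]=[CH:5]/[CH:4]=[CH:9]\[CH:10]=[CH:1]/1`. C11-C2 forms, and the chain closes on itself. I walk along the chain from there. C11-C3 drops to a single bond. C3-C5 rises to a double bond. C5-C4 drops to a single bond. C4-C9 rises to a double bond. C9-C10 drops to a single bond. C10-C1 rises to a double bond. C1-C2 drops to a single bond. C2 carries the chlorophenyl group on both sides of the arrow. The drawn product has an eight-membered ring.

The step drawn here, read from left to right, is an 8 pi electrocyclic ring closure of an octatetraene. The barrier is counted from the lowest conformer of the tetraene; the reactant end of the computed path is a coiled form of the chain that lies above that conformer, so a height counted from that end is smaller and is not the barrier of the reaction.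

I have three questions. How high is the barrier? How far does that height move from one kind of energy to the next? Where does the step end?

I fix my convention before any number: unless the sentence names something else, read every energy as electronic energy at ωB97M-V/def2-TZVP on geometries from B3LYP-D3(BJ)/def2-SVP in the gas phase and every barrier as measured from the reactant at its lowest located minimum. I start from the bare electronic energy. The calculation gives the step a 15.3 kcal/mol barrier at ωB97M-V/def2-TZVP//B3LYP-D3(BJ)/def2-SVP in the gas phase, in electronic energy, above the reactant at its lowest located minimum.

Zero-point energy is the next kind. With it the step has a 16.0 kcal/mol barrier at ωB97M-V/def2-TZVP//B3LYP-D3(BJ)/def2-SVP in the gas phase, in electronic energy with zero-point energy, above the reactant at its lowest located minimum. I note the matching shift too: the barrier, counted from the reactant at its lowest located minimum, moves by 0.7 kcal/mol when electronic energy with zero-point energy takes the place of electronic energy at B3LYP-D3(BJ)/def2-SVP in the gas phase: the two values count as about the same.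

The next kind gives the step a 14.9 kcal/mol barrier at ωB97M-V/def2-TZVP//B3LYP-D3(BJ)/def2-SVP in the gas phase, in enthalpy, above the reactant at its lowest located minimum. I write down its shift as well: the barrier, counted from the reactant at its lowest located minimum, moves by 0.4 kcal/mol when enthalpy takes the place of electronic energy at B3LYP-D3(BJ)/def2-SVP in the gas phase: the two values count as about the same.

Now free energy. I begin with the harmonic treatment, which gives an 18.7 kcal/mol barrier at ωB97M-V/def2-TZVP//B3LYP-D3(BJ)/def2-SVP in the gas phase, in free energy (harmonic, 1 atm), above the reactant at its lowest located minimum. The barrier, counted from the reactant at its lowest located minimum, rises by 3.4 kcal/mol when free energy (harmonic, 1 atm) takes the place of electronic energy at B3LYP-D3(BJ)/def2-SVP in the gas phase.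

Then the low modes. I treat them after Grimme and land on a 17.8 kcal/mol barrier at ωB97M-V/def2-TZVP//B3LYP-D3(BJ)/def2-SVP in the gas phase, in free energy (low modes after Grimme, 1 atm), above the reactant at its lowest located minimum. The barrier, counted from the reactant at its lowest located minimum, rises by 2.5 kcal/mol when free energy (low modes after Grimme, 1 atm) takes the place of electronic energy at B3LYP-D3(BJ)/def2-SVP in the gas phase.

One choice remains. For a dissolved species, the standard state of a free energy is a reference concentration assigned to each species, whereas a gas reference is a pressure. I move the harmonic free energy to the molar reference and get an 18.7 kcal/mol barrier at ωB97M-V/def2-TZVP//B3LYP-D3(BJ)/def2-SVP in the gas phase, in free energy (harmonic, 1 M), above the reactant at its lowest located minimum. The Grimme treatment on that reference gives a 17.8 kcal/mol barrier at ωB97M-V/def2-TZVP//B3LYP-D3(BJ)/def2-SVP in the gas phase, in free energy (low modes after Grimme, 1 M), above the reactant at its lowest located minimum.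

Now the end of the path. The step shows a -15.4 kcal/mol reaction energy at B3LYP-D3(BJ)/def2-SVP in the gas phase, in electronic energy, between the minima at the two ends of the path. The step shows a -22.2 kcal/mol reaction energy at ωB97M-V/def2-TZVP//B3LYP-D3(BJ)/def2-SVP in the gas phase, in electronic energy, between the minima at the two ends of the path.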